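How high is the barrier for this step? Turn to the drawing and start from what it gives you. `[Pd+:1](<-[OH:6][B-:5]1([c:4]2ccc(F)cc2)OCCO1)([c:2]1nc(c2c(n1)n(Cc1ccccc1)cn2)-c1sccc1)<-[P:3](C(C)C)(C(C)C)C(C)C>>[Pd:1]([c:4]1ccc(cc1)F)(<-[OH:6][B:5]1OCCO1)([c:2]1nc2n(Cc3ccccc3)cnc2c(-c2sccc2)n1)<-[P:3](C(C)C)(C(C)C)C(C)C`

A neural network potential named OrbMol v2 provided energies and coordinates. Read the metal first: Pd1 carries a positive charge and holds C2, a carbon of a purine ring that bears a thiophene ring and a benzyl group. Pd1 carries triisopropylphosphine through P3. Pd1 also receives both electrons from O6, a hydroxyl oxygen bonded to B5. Now read boron: B5 bears a negative charge and holds O6, the fluorophenyl carbon C4 and both oxygens of an ethylene glycol ester ring. The drawing leaves it out, but C4 bridges B5 and Pd1 from the start. The step is a transmetalation from a bound boronate. C4 leaves B5 for Pd1. This is a single step of the cycle, from a complex taken as already formed.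

A forecaster studied this same drawing and reasoned from the charges. The forecaster saw a cationic palladium beside a negatively charged boron and took the aryl group on B5 to be strongly nucleophilic already. O6 held boron beside the metal, and C4 already leaned on Pd1 in the site opposite P3, which suggested that little reorganisation was needed. The move looked like a slide of C4 from boron to palladium, with its pi face donating before it rehybridised into a sigma bond, while boron relaxed towards a trigonal ester still attached through O6. The forecaster judged that the phosphine opposite C4 would weaken the incoming bond and that its isopropyl groups would crowd the site, while the electron-poor purine kept palladium electrophilic and the fluorine mattered little. Neutralising the charges in the gas phase seemed to favour the step, yet the strained ring and the cost of cleaving a carbon-boron bond still left a middling barrier in the forecaster's reckoning. At the transition state the forecaster pictured Pd1 and C4 as almost bonded and C4 and B5 as stretched, which made that point fairly central and slightly early.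

What did the calculation find? Gas-phase electronic energy is meant, measured from the starting form, where nothing else is named. The step has to cross a 13.0 kcal/mol barrier in electronic energy, and you can set 12.1 kcal/mol as the free energy of activation at 298 K (low modes after Grimme) beside it. The barrier comes from one starting conformer. On the barrier in electronic energy the forecaster named 10.5 kcal/mol, which is 2.5 kcal/mol too low. The potential aims to copy ωB97M-V/def2-TZVPD.

And how do the two ends of the step compare? The end minus the start is 0.8 kcal/mol in electronic energy, too little to call one the lower. In free energy at 298 K, the end minus the start is -0.1 kcal/mol.

Now follow the bonds that change. Pd1-C4 is 2.38 Å in the starting form, 2.15 Å at the top of the barrier and 2.05 Å in the final form. The guess for the forming bond at the saddle point, 2.20 Å, lay 0.05 Å too long. C4-B5 goes from 1.64 Å in the starting form to 2.03 Å at the top of the barrier. On the breaking bond at the transition state the forecaster said 1.88 Å, which is 0.15 Å too short.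

What does boron do meanwhile? B5-O6 passes from 1.55 Å through 1.46 Å at the top of the barrier to 1.39 Å. The sum of the three oxygen-boron-oxygen angles at B5 moves from 325° through 342° at the top of the barrier to 360°.

And what happens around the metal? Pd1-C2 keeps the value 1.95 Å from start to end. Pd1-P3 stands at 2.32 Å at the top of the barrier, against 2.26 Å in the starting form and 2.38 Å in the final form. The angle C2-Pd1-C4 is 107° in the starting form, 89° at the top of the barrier and 82° in the final form. At the top of the barrier the four atoms on Pd1 pair off, C4 across from P3 and O6 across from C2.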